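The forecaster could see the two drawn structures, the list of bonds that change, and the method and medium to be used; it could see no energy, no length and no bond order from the calculation. The reactant `C[C:3](=[O:2])[N:4](O)[C:1]#N` carries an acetyl group, a hydroxyl group and a cyano group on one nitrogen, N4. In the product `C/[C:3](=[N:4]\O)[O:2][C:1]#N` the cyano carbon C1 sits on the former carbonyl oxygen O2. The bond O2-C1 forms and the bond N4-C1 breaks. In the drawing C3-O2 drops to a single bond, and C3-N4 rises to a double bond. The reacting atoms C3, O2, C1 and N4 close a ring of four atoms at the transition state, with C1 bridging the two heteroatoms.

The forecaster reasoned that the cyano carbon could accept a lone pair of O2 from the side while its link to the nitrogen stretched. It reasoned that N4 should be a workable leaving atom, because the lone pair developing there would be taken up at once into the new double bond to C3. The forecaster thought that the tight ring and the bent angles at the bridging carbon would cost energy, but it expected the push from the nitrogen lone pair and the attack of the carbonyl oxygen to keep the barrier below that of a simple homolysis. The forecaster judged the breaking and forming bonds to be alike in type and the two ends of the path to be close in energy. The transition state should then lie midway, with both partial bonds expected to be stretched to a like degree. The forecaster pictured the contact to oxygen as the somewhat shorter of the two, since oxygen should approach the compact cyano carbon closely.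

The geometry of the saddle point comes first. The optimised structure has O2-C1 at 1.56 Å at the transition state, against O2-C1 at 1.30 Å at the product end of the path. On this forming bond, the blind forecast of 1.85 Å for O2-C1 at the transition state came out 0.29 Å too long. The bond to nitrogen starts with N4-C1 at 1.35 Å at the reactant end of the path, and the saddle point shows N4-C1 at 1.67 Å at the transition state. The forecast of 1.95 Å for N4-C1 came out 0.28 Å too long.

How far the bonds have come is a question of bond order; by bond order is meant the Wiberg bond order in the IAO basis, by charge the IAO charge, at B3LYP-D3(BJ)/def2-SVP. In the calculation O2-C1 has made 60% of its change in bond order at the transition state, and N4-C1 has made 47% of its change in bond order. The ring's other two bonds show a bond order of 1.51 for C3-N4 and a bond order of 1.21 for C3-O2. The computed path adds that along the path the bonds change in one stage, and on average the two forming and breaking bonds stand at 54% of their change in bond order at the transition state. Concerning the place of the saddle point on the path, the blind forecast that the transition state would be central holds: the transition state is central.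

The height of the saddle point remains, and a convention is needed for it: barriers are counted from the minimum at the reactant end of the path; unless something else is named they are given in electronic energy, in the gas phase, at ωB97M-V/def2-TZVP//B3LYP-D3(BJ)/def2-SVP. Computed between the two minima is a reaction energy in electronic energy between the minima at the two ends of the path at ωB97M-V/def2-TZVP//B3LYP-D3(BJ)/def2-SVP in the gas phase that comes to 12.8 kcal/mol. At this level the two ends of the path lie further apart in energy than the forecaster had judged. Keeping the structures of the saddle point and of the minima on both sides as B3LYP-D3(BJ)/def2-SVP gave them, the barrier in electronic energy above the minimum at the reactant end of the path in the gas phase is 52.8 kcal/mol at B3LYP-D3(BJ)/def2-SVP, 52.3 kcal/mol at M06-2X/def2-TZVP and 51.0 kcal/mol at ωB97M-V/def2-TZVP. For the height, the blind forecast of 34.0 kcal/mol for the barrier in electronic energy above the minimum at the reactant end of the path at ωB97M-V/def2-TZVP//B3LYP-D3(BJ)/def2-SVP in the gas phase came out 17.0 kcal/mol too low.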